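Start with what is drawn. In `CC[CH2:7][C:9](=O)[N:1]=[N+:5]=[N-:2]` the carbonyl carbon C9 carries three neighbours: the oxygen, the methylene carbon C7 of a propyl chain, and N1, the inner end of the azide chain that runs on to N5 and N2. Which bonds have to change? C7-C9 breaks, N1-N5 breaks and C7-N1 forms, while C9-N1 rises to a double bond and N5-N2 to a triple bond. The products are `CCCN=C=O` and `N#N`.

The forecaster pictured one concerted shift of C7 from C9 to N1 as dinitrogen leaves. The forecaster reasoned that a primary alkyl carbon should migrate less readily than an aryl or tertiary group. It expected that carbon to push the barrier upward. The forecaster argued that the new carbon-nitrogen bond and the nitrogen triple bond would more than repay the lost carbon-carbon bond. Electronic energy alone should therefore favour the products.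

What has to be settled before any number can be weighed? The convention: barriers are counted from the reactant at its lowest located minimum; unless something else is named they are given in electronic energy, in the gas phase, at ωB97M-V/def2-TZVP//B3LYP-D3(BJ)/def2-SVP. How high, then, is the saddle point? The calculation places before the step a 27.7 kcal/mol barrier in electronic energy above the reactant at its lowest located minimum at ωB97M-V/def2-TZVP//B3LYP-D3(BJ)/def2-SVP in the gas phase. The blind forecast of 28.0 kcal/mol for the barrier in electronic energy above the reactant at its lowest located minimum at ωB97M-V/def2-TZVP//B3LYP-D3(BJ)/def2-SVP in the gas phase was 0.3 kcal/mol too high, which counts as a hit.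

Is that the only honest figure? With zero-point energy counted, the step faces a 24.8 kcal/mol barrier in electronic energy with zero-point energy above the reactant at its lowest located minimum at ωB97M-V/def2-TZVP//B3LYP-D3(BJ)/def2-SVP in the gas phase. The enthalpy of activation is the heat content of the saddle point minus that of the reactant: electronic energy plus zero-point and thermal energy, with the pressure-volume term. As enthalpy, the step shows a 25.3 kcal/mol barrier in enthalpy above the reactant at its lowest located minimum at ωB97M-V/def2-TZVP//B3LYP-D3(BJ)/def2-SVP in the gas phase. And free energy? The harmonic treatment gives a 24.2 kcal/mol barrier in free energy (harmonic, 1 atm) above the reactant at its lowest located minimum at ωB97M-V/def2-TZVP//B3LYP-D3(BJ)/def2-SVP in the gas phase. Treating the low modes after Grimme gives a 24.3 kcal/mol barrier in free energy (low modes after Grimme, 1 atm) above the reactant at its lowest located minimum at ωB97M-V/def2-TZVP//B3LYP-D3(BJ)/def2-SVP in the gas phase. What does the standard state do? Changing it brings a 24.2 kcal/mol barrier in free energy (harmonic, 1 M) above the reactant at its lowest located minimum at ωB97M-V/def2-TZVP//B3LYP-D3(BJ)/def2-SVP in the gas phase. With the low modes after Grimme, the changed state brings a 24.3 kcal/mol barrier in free energy (low modes after Grimme, 1 M) above the reactant at its lowest located minimum at ωB97M-V/def2-TZVP//B3LYP-D3(BJ)/def2-SVP in the gas phase.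

Must the count begin at the lowest minimum? The minimum at the reactant end of the path is a starting point of its own, and from it the calculation reports a 27.6 kcal/mol barrier in electronic energy above the minimum at the reactant end of the path at ωB97M-V/def2-TZVP//B3LYP-D3(BJ)/def2-SVP in the gas phase.

What remains is the energy of the whole step. The calculation arrives at a reaction energy in electronic energy between the separate, relaxed molecules of the two sides at ωB97M-V/def2-TZVP//B3LYP-D3(BJ)/def2-SVP in the gas phase that comes to -52.2 kcal/mol. The blind forecast of -42.0 kcal/mol for the reaction energy in electronic energy between the separate, relaxed molecules of the two sides at ωB97M-V/def2-TZVP//B3LYP-D3(BJ)/def2-SVP in the gas phase was 10.2 kcal/mol too high.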